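Here is the drawing: `c1coc([N+:8]([BH3-:6])=[CH2:1])c1>>c1coc([N:8]([BH2:6])[CH3:1])c1`. On the left, N8 carries three groups: a furan ring, attached at the ring carbon next to the ring oxygen; the boron B6 with its three hydrogens, one of them named H6; and the methylene end C1, drawn with a double bond to N8. N8 bears a formal plus charge and B6 a formal minus charge. On the right, N8 still carries the furan ring, B6 has two hydrogens left, C1 has become a methyl group, and the formal charges are gone. The atom that changes partners is H6: B6-H6 breaks and H6-C1 forms. C1-N8 drops to a single bond. B6 and C1 both sit on N8, which gives H6 a short trip between two neighbours of the same nitrogen.

The step drawn here, read from left to right, is a hydride shift from boron to carbon in the Lewis adduct of a borane and an imine. The step starts from the Lewis adduct of the borane and the imine, and the B-N bond stays; the saddle point and the path are computed here for that adduct alone, in the gas phase.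

As someone who makes molecules, I want two things from a calculation like this. How high is the barrier for that hydrogen move, and what is the reaction energy? And how much do those answers depend on the level used? The saddle point and the minima on both sides were optimised at B3LYP-D3(BJ)/def2-SVP, and each other level here is a single point on those geometries.

The level is B3LYP-D3(BJ)/def2-SVP in the gas phase, the energies are given in electronic energy and a barrier is counted from the reactant at its lowest located minimum, unless something else is named. The climb from the adduct to the saddle point comes out as a 28.4 kcal/mol barrier above the reactant at its lowest located minimum, in electronic energy at B3LYP-D3(BJ)/def2-SVP in the gas phase. For the whole step, the calculation has a reaction energy of -31.2 kcal/mol between the reactant and the product, each at its lowest located minimum, in electronic energy at B3LYP-D3(BJ)/def2-SVP in the gas phase.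

Now the single points, one at a time. Begin with the one that keeps the basis set of the geometry's own level. Here the hydrogen move costs a 28.2 kcal/mol barrier above the reactant at its lowest located minimum, in electronic energy at B3LYP/def2-SVP//B3LYP-D3(BJ)/def2-SVP in the gas phase. The step as a whole comes with a reaction energy of -31.4 kcal/mol between the reactant and the product, each at its lowest located minimum, in electronic energy at B3LYP/def2-SVP//B3LYP-D3(BJ)/def2-SVP in the gas phase. From B3LYP-D3(BJ)/def2-SVP to B3LYP/def2-SVP//B3LYP-D3(BJ)/def2-SVP the barrier, counted from the reactant at its lowest located minimum, moves by 0.2 kcal/mol: the two values count as about the same; both barriers are in electronic energy in the gas phase.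

Next, change the basis set and leave the rest of that level alone. The same saddle point now has a 27.6 kcal/mol barrier above the reactant at its lowest located minimum, in electronic energy at B3LYP/6-31G(d)//B3LYP-D3(BJ)/def2-SVP in the gas phase. The two ends of the step are separated by a reaction energy of -30.5 kcal/mol between the reactant and the product, each at its lowest located minimum, in electronic energy at B3LYP/6-31G(d)//B3LYP-D3(BJ)/def2-SVP in the gas phase. From B3LYP-D3(BJ)/def2-SVP to B3LYP/6-31G(d)//B3LYP-D3(BJ)/def2-SVP the barrier, counted from the reactant at its lowest located minimum, moves by 0.8 kcal/mol: the two values count as about the same; both barriers are in electronic energy in the gas phase.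

Two further levels share a third basis set, each with a functional of its own. The first of them assigns the hydrogen move a 27.1 kcal/mol barrier above the reactant at its lowest located minimum, in electronic energy at M06-2X/def2-TZVP//B3LYP-D3(BJ)/def2-SVP in the gas phase. For the whole step it has a reaction energy of -33.3 kcal/mol between the reactant and the product, each at its lowest located minimum, in electronic energy at M06-2X/def2-TZVP//B3LYP-D3(BJ)/def2-SVP in the gas phase. From B3LYP-D3(BJ)/def2-SVP to M06-2X/def2-TZVP//B3LYP-D3(BJ)/def2-SVP the barrier, counted from the reactant at its lowest located minimum, falls by 1.3 kcal/mol; both barriers are in electronic energy in the gas phase.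

The last level assigns the same saddle point a 26.5 kcal/mol barrier above the reactant at its lowest located minimum, in electronic energy at ωB97M-V/def2-TZVP//B3LYP-D3(BJ)/def2-SVP in the gas phase. Its figure for the whole step is a reaction energy of -32.6 kcal/mol between the reactant and the product, each at its lowest located minimum, in electronic energy at ωB97M-V/def2-TZVP//B3LYP-D3(BJ)/def2-SVP in the gas phase. From B3LYP-D3(BJ)/def2-SVP to ωB97M-V/def2-TZVP//B3LYP-D3(BJ)/def2-SVP the barrier, counted from the reactant at its lowest located minimum, falls by 1.9 kcal/mol; both barriers are in electronic energy in the gas phase.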